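Student: Where along the path does the amino group let go of one ring carbon and take hold of the next?

Start with what the drawing shows. The reactant `O=c1o[cH:5][c:8]([NH2:1])[nH:4]1` is a five-membered ring that holds one oxygen, one carbonyl carbon, the ring nitrogen N4 with its hydrogen, and the two carbons C8 and C5. C8 carries the amino nitrogen N1 and sits between N4 and C5. C5 carries a hydrogen and is joined to the ring oxygen. In the product `O=C1O[C@@H:5]([NH2:1])[C-:8]=[NH+:4]1` the amino group stands on C5, which now has four single bonds, C8 is drawn with a negative charge and N4 with a positive one. So N1-C5 forms and N1-C8 breaks, and N1, C8 and C5 make up a ring of three atoms at the transition state.

What would one expect from the structures alone? The forecaster reasoned that the amino group has no leaving-group character and that the step must create separated charges, so the barrier should be very high. It thought the product would lie well above the reactant, and it expected the saddle point to look like the product for that reason. The forecaster pictured the migrating nitrogen bridging both carbons, so the two bonds should change as a coupled pair. It expected no resting place on the way.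

Now the conventions: the level is B3LYP-D3(BJ)/def2-SVP in the gas phase and the energies are given in electronic energy, unless something else is named; a barrier is counted from the minimum at the reactant end of the path; the bond orders are of Wiberg's kind, in the IAO basis.

Follow N1 from the reactant end. Look at its distance to each of the two carbons near the top of the profile: at 24% of the stretch of the path in which the bonds change the energy at B3LYP-D3(BJ)/def2-SVP is 67.5 kcal/mol, with N1-C5 at 1.84 Å (bond order 0.45), N1-C8 at 1.52 Å (0.90). As to the summit itself, the transition state comes at 27% of the stretch of the path in which the bonds change. On its position, the blind forecast that the transition state would be late does not hold: the saddle point is early.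

How high is the summit? At this level the calculation gives a barrier of 67.8 kcal/mol in electronic energy above the minimum at the reactant end of the path at B3LYP-D3(BJ)/def2-SVP in the gas phase, and beside it stands a barrier of 65.1 kcal/mol in electronic energy above the minimum at the reactant end of the path at ωB97M-V/def2-TZVP//B3LYP-D3(BJ)/def2-SVP in the gas phase. On the height, the blind forecast of 62.0 kcal/mol for the barrier in electronic energy above the minimum at the reactant end of the path at B3LYP-D3(BJ)/def2-SVP in the gas phase came out 5.8 kcal/mol too low.

Next, keep your eye on the old bond to C8 and ask where each of the two bonds crosses its midpoint. The calculation finds that N1-C5 is half changed at 29% of the stretch of the path in which the bonds change, and that N1-C8 is half changed at 54% of that stretch. On the sequence, the blind forecast that the two bonds would change together along the path does not hold: along the path N1-C5 changes before N1-C8.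

Does the path pause anywhere between the two events? On its shape, the forecast that the path would run in one stage holds: the path has a single stage.

Finally go to the product end and look once more at both distances from N1: at 99% of the stretch of the path in which the bonds change the energy at B3LYP-D3(BJ)/def2-SVP is 39.0 kcal/mol, with N1-C5 at 1.45 Å (bond order 1.01), N1-C8 at 2.33 Å (0.05).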